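`COC(=O)C[C:9]1=[CH:3][CH:5]=[CH:6][CH2:10][S:2](=O)(=O)[CH2:4]1>>COC(=O)C[C:9](/[CH:3]=[CH:5]\[CH:6]=[CH2:10])=[CH2:4].O=[S:2]=O`

`CO[C:9]1=[CH:3][CH:5]=[CH:6][CH2:10][S:2](=O)(=O)[CH2:4]1>>CO[C:9](/[CH:3]=[CH:5]\[CH:6]=[CH2:10])=[CH2:4].O=[S:2]=O`

The two reactions drawn here belong to one class: read from left to right, each is a cheletropic loss of sulfur dioxide from a 2,7-dihydrothiepine 1,1-dioxide to a hexa-1,3,5-triene whose middle double bond is cis along the chain.

One thing separates the two drawings: the group on C9. In the (methoxycarbonyl)methyl member a methylene carbon is attached to C9 and carries a methyl ester; in the methoxy member an oxygen is attached to C9 and carries a methyl. The rest is the same seven-membered ring. Going round from C9 you meet C3, C5, C6, C10, S2 and C4, then C9 again. S2 carries two oxygens and stands between the methylene carbons C10 and C4. The ring double bonds are C3-C9 and C6-C5.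

In both reactions C10-S2 breaks and C4-S2 breaks, and no two atoms that were apart become joined. The ring opens and S2 leaves with its two oxygens. In the carbon chain, C9-C4 rises to a double bond, C5-C3 rises to a double bond and C10-C6 rises to a double bond; C3-C9 drops to a single bond and C6-C5 drops to a single bond.

C9 keeps all its neighbours, including the group. It is the direct neighbour of C4, one of the two carbons that lose sulfur; C10 is at the other end of the chain. The products are sulfur dioxide and a triene carrying the group on its second carbon, C9, with C4 as the methylene end beside it.

One set of geometries, from the gas phase, serves both media; the numbers compared are electronic energies at B3LYP-D3(BJ)/def2-SVP; a gap is called only where it is larger than 1.0 kcal/mol; both members' barriers are counted from the reactant at its lowest located minimum.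

The barriers in the gas phase are 20.3 kcal/mol for the (methoxycarbonyl)methyl member and 17.4 kcal/mol for the methoxy member; the methoxy member's is the lower by 2.9 kcal/mol.

The (methoxycarbonyl)methyl member's barrier stands at 20.8 kcal/mol and the methoxy member's at 17.7 kcal/mol in a conductor-like polarizable continuum model of toluene; the gap is 3.1 kcal/mol, and the lower barrier is the methoxy member's.

Going from the gas phase to the conductor-like model of toluene, the barrier of the (methoxycarbonyl)methyl member moves by +0.5 kcal/mol, that of the methoxy member by +0.3 kcal/mol; with its sign, as the methoxy member's barrier less the (methoxycarbonyl)methyl member's, the gap reads -2.9 kcal/mol and then -3.1 kcal/mol: a move of 0.2 kcal/mol.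

Taking the counted pairs of the class together, 128 pairs of 92 reactions, 0.7 kcal/mol is the median size of a barrier's move and 0.1 kcal/mol that of a gap's; eight of ten gaps move by 0.3 kcal/mol or less; 67 of the pairs have a gap that is called in the gas phase: in the conductor-like model of toluene the order is kept in 61 of these, turned round in none and too close to call in 6; the count holds this pair too.

If a further pair of this class is in question, what the gap is in the gas phase serves as the estimate in the conductor-like model of toluene, and 0.3 kcal/mol is what eight of ten keep within; a single barrier is another matter: its median move, 0.7 kcal/mol, is at least twice the gap's, 0.1 kcal/mol; how true the continuum model is lies outside these numbers.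

Worked on this pair: a move of 0.2 kcal/mol, within the 0.3 kcal/mol that eight of ten keep; and the order stands: the lower barrier is the methoxy member's in the gas phase and in the conductor-like model of toluene.

How often such an estimate holds was counted on some computed cases of the class; for further cases it may hold less often.

On the same geometries the more reliable ωB97M-V/def2-TZVP gives gas-phase barriers of 37.0 kcal/mol for the (methoxycarbonyl)methyl member and 34.6 kcal/mol for the methoxy member.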